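Question: for the opening of the four-membered ring `O[C:6]1(O)[O:8][CH2:3][O:5]1` into `O=C(O)O` and `C=O`, how high is the barrier, how long are the two breaking bonds at the saddle point, and where on the path does the saddle point lie?

The forecaster reasoned that the ring would come apart as a cycloreversion. It reasoned that opening the small ring and making two carbonyl groups should give the step a driving force, and that this should keep the barrier from becoming high.

The structures themselves say the following. The ring holds four atoms: C6, O8, C3 and O5. C6 carries two hydroxyl groups besides its two ring oxygens, and C3 is a methylene carbon with two hydrogens. C6-O5 breaks and C3-O8 breaks. What remains of the ring are the pairs C6 with O8 and C3 with O5, and each pair ends up in a carbonyl group of one product. The reacting atoms form a ring of four at the transition state.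

The forecaster then turned to the substituents. It reasoned that positive charge would build up on C6 as a ring bond lengthens, and that the lone pairs of the two hydroxyl oxygens should steady that charge. The forecaster concluded that C6-O5 should be the bond that stretches furthest at the saddle point. The forecaster thought that O5 would take on negative character. It reasoned that C3 has no such helping groups, so C3-O8 was expected to be stretched beyond its resting length while still short of rupture. On the barrier, the forecaster argued that the release of the ring and the help at C6 should both make the stretching of the ring bond cheaper. On the position, the forecaster judged that one bond stretched a long way and one only partly broken should put the saddle point around the middle of the path.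

Now the calculation, beginning with geometry. The ring starts with C6-O5 at 1.43 Å at the reactant end of the path and C3-O8 at 1.42 Å. The calculation gives, for the saddle point, C6-O5 at 1.97 Å and C3-O8 at 1.67 Å at the transition state. As for the course of the path, along the path the bonds change in one stage.

How the electrons are distributed needs a convention: the charges are IAO charges and the bond orders are of Wiberg's kind, in the IAO basis, at B3LYP-D3(BJ)/def2-SVP. For the breaking bonds the calculation gives this comparison: the bond order of C6-O5 at the transition state, 0.27, is smaller than that of C3-O8, 0.56. For the other two ring bonds the calculation gives C6-O8 with a bond order of 1.19 at the transition state and C3-O5 with a bond order of 1.29. Counted as progress, C6-O5 stands at 70% of its change in bond order, and C3-O8 stands at 41% of its change in bond order. The calculation also gives a synchronicity of 0.74 at the transition state.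

The charges speak to the question of polarity. On the carbon with the hydroxyl groups the calculation finds a charge of 0.73 e on C6 at the reactant end of the path and a charge of 0.75 e on C6 at the transition state. On the departing oxygen it finds a charge of -0.45 e on O5 at the reactant end of the path and a charge of -0.61 e on O5 at the transition state.

The energies come next, and their convention is this: barriers are counted from the minimum at the reactant end of the path; unless something else is named they are given in electronic energy, in the gas phase, at ωB97M-V/def2-TZVP//B3LYP-D3(BJ)/def2-SVP. The calculation gives a barrier of 27.8 kcal/mol in electronic energy above the minimum at the reactant end of the path at ωB97M-V/def2-TZVP//B3LYP-D3(BJ)/def2-SVP in the gas phase. For the step as a whole it gives a reaction energy of -14.2 kcal/mol in electronic energy between the minima at the two ends of the path at ωB97M-V/def2-TZVP//B3LYP-D3(BJ)/def2-SVP in the gas phase.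

The verdicts follow, item by item. On the height of the climb: the blind forecast of 27.0 kcal/mol for the barrier in electronic energy above the minimum at the reactant end of the path at ωB97M-V/def2-TZVP//B3LYP-D3(BJ)/def2-SVP in the gas phase came out 0.8 kcal/mol too low, which counts as a hit. On the bond at the carbon with the hydroxyl groups: the blind forecast of 2.05 Å for C6-O5 at the transition state came out 0.08 Å too long, which counts as a hit. On the bond at the methylene carbon: the forecast of 1.75 Å for C3-O8 came out 0.08 Å too long, which counts as a hit. On the place of the saddle point along the path: the blind forecast that the transition state would be central holds: this is a central transition state.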